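We start at the reactant end of the path, with the two partners side by side on the board and every bond as drawn. One partner is `C[c:1]1[n:6][n:3][cH:8][n:4][n:5]1`. Its ring is six-membered, with four nitrogens and two carbons. C1 carries the methyl group and C8 carries a hydrogen, and the nitrogens stand in two adjacent pairs, N6 next to N3 and N5 next to N4. The other partner is `CC/[CH:11]=[CH:2]/C=O`, an open chain with the double bond C2-C11. C2 bears the formyl group and C11 bears the ethyl group.

Now let us draw the product next to them, `CC[C@H:11]1[C@H:8]2[N:3]=[N:6][C@:1](C)([N:5]=[N:4]2)[C@@H:2]1C=O`. C1 is joined to C2 and C8 is joined to C11, so two bonds form, C1-C2 and C8-C11, and as drawn no bond breaks. C1 and C8 are now linked through three bridges: N6 and N3, N5 and N4, C2 and C11. We go through the remaining bonds one at a time. C2-C11 drops to a single bond. C1-N5, C1-N6, N4-C8 and N3-C8 each drop to a single bond. N5-N4 rises to a double bond, and N6-N3 rises to a double bond as well.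

That is nine bonds to keep an eye on, and it leaves us some open questions. Where on the path does the transition state lie? How high is it? Do C1-C2 and C8-C11 change together, or one after the other? How many stages does the path have?

We need two conventions on the board for the numbers. What follows is electronic energy at B3LYP-D3(BJ)/def2-SVP in the gas phase wherever nothing else is named, with each barrier counted from the complex of the two partners. Alongside that, by bond order is meant the Wiberg bond order in the IAO basis, by charge the IAO charge.

Let us watch the two gaps that have to close, C1 to C2 and C8 to C11, and begin near the start of the stretch where the bonds change. In the calculation, 2% into the stretch of the path in which the bonds change, the electronic energy at B3LYP-D3(BJ)/def2-SVP in the gas phase stands at 7.9 kcal/mol above the complex of the two partners; C1-C2 is 2.69 Å long (bond order 0.05), C8-C11 is 2.59 Å long (0.06).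

Next we move along to the top of the climb and ask where on the path it lies. On the computed path, the transition state lies at 55% of the stretch of the path in which the bonds change. Judged by how far the bond changes have come, the transition state is central. How long are the two new bonds at that top, and what are their bond orders? Along the computed path, 55% into the stretch of the path in which the bonds change, the electronic energy at B3LYP-D3(BJ)/def2-SVP in the gas phase stands at 19.5 kcal/mol above the complex of the two partners; C1-C2 is 2.21 Å long (bond order 0.33), C8-C11 is 2.03 Å long (0.43). The saddle point stands at a 19.5 kcal/mol barrier in electronic energy above the complex of the two partners at B3LYP-D3(BJ)/def2-SVP in the gas phase. Right beside it we write a 20.8 kcal/mol barrier in electronic energy above the complex of the two partners at ωB97M-V/def2-TZVP//B3LYP-D3(BJ)/def2-SVP in the gas phase.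

Now we come to the question about the two new bonds. We take each one in turn and mark the midpoint of its own change on the path. In the calculation, C1-C2 reaches half of its change at 65% of the stretch of the path in which the bonds change, and C8-C11 reaches half of its change at 57% of that stretch. And the number of stages? For this step, the path has a single stage.

We finish by going to the product end and looking at the same two distances once more. There, 98% into the stretch of the path in which the bonds change, the electronic energy at B3LYP-D3(BJ)/def2-SVP in the gas phase stands at 1.3 kcal/mol below the complex of the two partners; C1-C2 is 1.72 Å long (bond order 0.82), C8-C11 is 1.60 Å long (0.90).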